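Step to keep for later: `CN1CCC[C@@H]1c1c[n:3]cc([C@H]2N(C)CCC2)c1.[CH3:1][Br:5]>>CN1[C@H](CCC1)c1c[n+:3](cc(c1)[C@@H]1CCCN1C)[CH3:1].[Br-:5]`.

Reading the drawing: the substrate holds three nitrogens, and the one drawn as reacting is N3. It sits in a six-membered ring, with a ring CH on each side and no substituent of its own on the left of the arrow. Each of those two CH carbons is bonded to a ring carbon bearing a five-membered saturated ring. That ring is joined through the carbon next to its nitrogen, and its nitrogen carries a methyl group. On the other partner, C1 bears three hydrogens and Br5, nothing else. Nothing on the left has a formal charge. On the right, N3 is positive and Br5 is a bromide anion. So N3-C1 forms and C1-Br5 breaks, and these are the two bonds that change. The step is a displacement of halide from an alkyl halide by the ring nitrogen of a pyridine-type heteroarene.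

Open questions: what do these two bonds look like at the transition state, which partner gives electrons, and how large is the barrier?

In the calculation, the bromomethane has C1-Br5 of length 1.94 Å at the path's reactant end, and the product has an N3-C1 separation of 1.47 Å at the end of the path. The computed saddle point shows an N3-C1 separation of 1.91 Å and C1-Br5 at 2.48 Å at the transition state.

A note for the next numbers: GFN2-xTB gave charges and Wiberg bond orders. How far has each bond changed? The optimised structure shows N3-C1 with a bond order of 0.40 in the transition state, beside C1-Br5 with a bond order of 0.54.

Which partner gives electrons? The substrate has given up charge at the saddle point, and the bromomethane has taken up charge at the transition state.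

Now the height. A neural network potential named OrbMol v2 produced both geometries and energies. One convention for the energy: values are gas-phase electronic energy, counted from the separated molecules, where nothing else is named. The computation gives a barrier of 24.7 kcal/mol. The path was followed from one initial conformer. The potential aims to copy ωB97M-V with def2-TZVPD.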